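How far does the barrier of this step differ from one level of theory to another?

Let us begin with the drawing and take it slowly: `C[N+:5]([BH-:3](c1ccco1)c1ccco1)=[CH2:6]>>C[N:5]([B:3](c1ccco1)c1ccco1)[CH3:6]`. On the left, B3 carries H3 and two furan rings, each attached through a ring carbon next to the ring oxygen. B3 is also bonded to N5. N5 carries a methyl group and, through a double bond, the methylene end C6. The formal charges are plus on N5 and minus on B3. On the right, the former H3 stands on C6, which has become a second methyl group on N5. B3 still holds both furan rings and is still bonded to N5, and neither atom bears a formal charge now. So H3-C6 forms and B3-H3 breaks, while C6-N5 drops to a single bond.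

The step drawn here, read from left to right, is a hydride shift from boron to carbon in the Lewis adduct of a borane and an imine. The step starts from the Lewis adduct of the borane and the imine, and the B-N bond stays; the saddle point and the path are computed here for that adduct alone, in the gas phase.

The saddle point and the minima on both sides were optimised at B3LYP-D3(BJ)/def2-SVP. Every other level here is a single point on those structures. That leaves three things open. How high is the barrier at the level of the geometry? What do the single points give for the same structures? And how far does each one lie from the first figure?

Unless something else is named, barriers are counted from the reactant at its lowest located minimum and given in electronic energy, in the gas phase, at B3LYP-D3(BJ)/def2-SVP. Our starting figure for the climb is a 33.0 kcal/mol barrier at B3LYP-D3(BJ)/def2-SVP in the gas phase, in electronic energy, above the reactant at its lowest located minimum.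

Take the single points one at a time, beginning with the two that share a basis set. One of them comes out with a 33.4 kcal/mol barrier at B3LYP/6-31G(d)//B3LYP-D3(BJ)/def2-SVP in the gas phase, in electronic energy, above the reactant at its lowest located minimum. The other comes out with a 33.3 kcal/mol barrier at M06-2X/6-31G(d)//B3LYP-D3(BJ)/def2-SVP in the gas phase, in electronic energy, above the reactant at its lowest located minimum. The remaining single point, on a basis set of its own, has a 32.5 kcal/mol barrier at ωB97M-V/def2-TZVP//B3LYP-D3(BJ)/def2-SVP in the gas phase, in electronic energy, above the reactant at its lowest located minimum.

Now the whole step, from the adduct to the product, at the same levels. The level of the geometry has a reaction energy of -32.2 kcal/mol at B3LYP-D3(BJ)/def2-SVP in the gas phase, in electronic energy, between the reactant and the product, each at its lowest located minimum. The first single point has a reaction energy of -32.4 kcal/mol at B3LYP/6-31G(d)//B3LYP-D3(BJ)/def2-SVP in the gas phase, in electronic energy, between the reactant and the product, each at its lowest located minimum. The second has a reaction energy of -31.3 kcal/mol at M06-2X/6-31G(d)//B3LYP-D3(BJ)/def2-SVP in the gas phase, in electronic energy, between the reactant and the product, each at its lowest located minimum. The third has a reaction energy of -29.3 kcal/mol at ωB97M-V/def2-TZVP//B3LYP-D3(BJ)/def2-SVP in the gas phase, in electronic energy, between the reactant and the product, each at its lowest located minimum.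

Back to the barrier, then, with each single point set against the level of the geometry, in the same order. To start, going from B3LYP-D3(BJ)/def2-SVP to B3LYP/6-31G(d)//B3LYP-D3(BJ)/def2-SVP, in electronic energy in the gas phase, moves the barrier, counted from the reactant at its lowest located minimum, by 0.4 kcal/mol: the two values count as about the same. Next, going from B3LYP-D3(BJ)/def2-SVP to M06-2X/6-31G(d)//B3LYP-D3(BJ)/def2-SVP, in electronic energy in the gas phase, moves the barrier, counted from the reactant at its lowest located minimum, by 0.3 kcal/mol: the two values count as about the same. Finally, going from B3LYP-D3(BJ)/def2-SVP to ωB97M-V/def2-TZVP//B3LYP-D3(BJ)/def2-SVP, in electronic energy in the gas phase, moves the barrier, counted from the reactant at its lowest located minimum, by 0.5 kcal/mol: the two values count as about the same.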